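`CO/[CH:7]=[CH:8]\[CH:4]=[CH2:3].O=C/[CH:1]=[CH:2]/Cl`

Look at the ring of six reacting atoms: C1, C2, C7, C8, C4 and C3. The diene `[CH2:3]=[CH:4]/[CH:8]=[CH:7]\OC` brings C3, C4, C8 and C7, held s-cis, and its partner `O=C/[CH:1]=[CH:2]/Cl` brings C1 and C2. C3-C1 forms and C7-C2 forms. C4-C8 rises to a double bond. C3-C4 drops to a single bond, C8-C7 drops to a single bond, and C1-C2 drops to a single bond. The product is the cyclohexene `CO[C@@H]1C=CC[C@H](C=O)[C@H]1Cl`, and the saddle point is the exo one.

How high is the barrier? Before you answer, ask which barrier is meant. A convention comes before any number: what follows is electronic energy at ωB97M-V/def2-TZVP on geometries from B3LYP-D3(BJ)/def2-SVP in the gas phase wherever nothing else is named, with each barrier counted from the separated molecules. Under that convention the saddle point stands for a 21.0 kcal/mol barrier in electronic energy above the separated molecules at ωB97M-V/def2-TZVP//B3LYP-D3(BJ)/def2-SVP in the gas phase.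

Now keep the structures and change the kind of energy. What does zero-point energy do? You get a 23.1 kcal/mol barrier in electronic energy with zero-point energy above the separated molecules at ωB97M-V/def2-TZVP//B3LYP-D3(BJ)/def2-SVP in the gas phase. The thermal terms lead to a 22.0 kcal/mol barrier in enthalpy above the separated molecules at ωB97M-V/def2-TZVP//B3LYP-D3(BJ)/def2-SVP in the gas phase. And the free energy? Here the calculation gives a 37.8 kcal/mol barrier in free energy (harmonic, 1 atm) above the separated molecules at ωB97M-V/def2-TZVP//B3LYP-D3(BJ)/def2-SVP in the gas phase.

Soft vibrations can be handled another way. After Grimme, the entropy of each vibration is placed between that of a harmonic oscillator and that of a free rotor, nearer the rotor the softer the vibration is, while zero-point energy and enthalpy stay harmonic. With that treatment the result is a 37.6 kcal/mol barrier in free energy (low modes after Grimme, 1 atm) above the separated molecules at ωB97M-V/def2-TZVP//B3LYP-D3(BJ)/def2-SVP in the gas phase. What about the standard state? With harmonic modes again, you read a 36.0 kcal/mol barrier in free energy (harmonic, 1 M) above the separated molecules at ωB97M-V/def2-TZVP//B3LYP-D3(BJ)/def2-SVP in the gas phase. Both changes at once yield a 35.7 kcal/mol barrier in free energy (low modes after Grimme, 1 M) above the separated molecules at ωB97M-V/def2-TZVP//B3LYP-D3(BJ)/def2-SVP in the gas phase.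

Next, the level of theory: keeping the structures of the saddle point and of the minima on both sides as B3LYP-D3(BJ)/def2-SVP gave them, the barrier in electronic energy above the separated molecules in the gas phase is 13.0 kcal/mol at B3LYP-D3(BJ)/def2-SVP, 18.5 kcal/mol at B3LYP-D3(BJ)/def2-TZVP, 20.2 kcal/mol at ωB97X-D/6-311+G(d,p), 17.7 kcal/mol at ωB97X-D/def2-SVP and 21.0 kcal/mol at ωB97M-V/def2-TZVP. Against the level of the geometry, going from B3LYP-D3(BJ)/def2-SVP to B3LYP-D3(BJ)/def2-TZVP//B3LYP-D3(BJ)/def2-SVP, in electronic energy in the gas phase, raises the barrier, counted from the separated molecules, by 5.5 kcal/mol. Likewise, going from B3LYP-D3(BJ)/def2-SVP to ωB97X-D/def2-SVP//B3LYP-D3(BJ)/def2-SVP, in electronic energy in the gas phase, raises the barrier, counted from the separated molecules, by 4.7 kcal/mol, and going from B3LYP-D3(BJ)/def2-SVP to ωB97X-D/6-311+G(d,p)//B3LYP-D3(BJ)/def2-SVP, in electronic energy in the gas phase, raises the barrier, counted from the separated molecules, by 7.2 kcal/mol.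

Which medium, finally? For toluene, going from the gas phase to a conductor-like polarizable continuum model of toluene at B3LYP-D3(BJ)/def2-SVP, in electronic energy, raises the barrier, counted from the separated molecules, by 1.3 kcal/mol, and going from the gas phase to the SMD (solvation model based on density) continuum model of toluene at B3LYP-D3(BJ)/def2-SVP, in electronic energy, raises the barrier, counted from the separated molecules, by 1.3 kcal/mol. For acetonitrile, going from the gas phase to a conductor-like polarizable continuum model of acetonitrile at B3LYP-D3(BJ)/def2-SVP, in electronic energy, raises the barrier, counted from the separated molecules, by 2.5 kcal/mol, and going from the gas phase to the SMD (solvation model based on density) continuum model of acetonitrile at B3LYP-D3(BJ)/def2-SVP, in electronic energy, raises the barrier, counted from the separated molecules, by 2.1 kcal/mol.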